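Five atoms make up the ring in which the bonds change, and the reaction `Fc1ccc(/[CH:3]=[S+:2]/[O-:5])cc1.CS[CH:1]=[CH2:9]>>CS[C@@H:1]1[C@@H:3](c2ccc(F)cc2)[S:2][O:5][CH2:9]1` carries their labels. The step drawn here, read from left to right, is a 1,3-dipolar cycloaddition of a sulfine (a thiocarbonyl oxide) to an alkene. C3, S2 and O5 belong to the sulfine, C1 and C9 to the alkene. In the sulfine, C3 carries the fluorophenyl group and a hydrogen and is joined to S2 by a double bond, and S2 is joined to O5; the drawing puts a formal positive charge on S2 and a formal negative charge on O5. In the alkene, C1 carries the methylthio group and is joined by a double bond to C9, the methylene end. Two bonds form, C3-C1 and O5-C9. The carbon end of the sulfine thus meets the carbon that bears the methylthio group, and O5 meets the methylene end. C3-S2 drops to a single bond, and C1-C9 drops to a single bond as well. The drawn product is a neutral five-membered ring running C1, C3, S2, O5, C9 and back to C1, with the methylthio group on C1 and the fluorophenyl group on C3. The path followed here is the exo one, with methylthio as the reference group. Two matters stay open: where the transition state lies on the path, and how high it stands.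

Charges are IAO charges and bond orders are Wiberg bond orders in the IAO basis. Energies are given in electronic energy at B3LYP-D3(BJ)/def2-SVP in the gas phase, unless something else is named, and a barrier is counted from the complex of the two partners. Along the path, the atoms to look at are C3 and C1, and O5 and C9, the atoms of the two new bonds. How far apart do they stand at the opening point? At 4% of the stretch of the path in which the bonds change the electronic energy at B3LYP-D3(BJ)/def2-SVP in the gas phase is 9.1 kcal/mol above the complex of the two partners, with C3-C1 at 2.72 Å (bond order 0.05), O5-C9 at 2.48 Å (0.07).

Where does the transition state lie? The transition state lies at 48% of the stretch of the path in which the bonds change. Judged by how far the bond changes have come, the transition state is early. How high does it stand? The calculation gives a barrier of 20.2 kcal/mol in electronic energy above the complex of the two partners at B3LYP-D3(BJ)/def2-SVP in the gas phase. Beside it stands a barrier of 28.0 kcal/mol in electronic energy above the complex of the two partners at ωB97M-V/def2-TZVP//B3LYP-D3(BJ)/def2-SVP in the gas phase. The path has a single stage.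

Beyond the transition state, C3 with C1 and O5 with C9 are again the pairs to look at. How far apart do they stand there? At 77% of the stretch of the path in which the bonds change the electronic energy at B3LYP-D3(BJ)/def2-SVP in the gas phase is 4.7 kcal/mol above the complex of the two partners, with C3-C1 at 2.03 Å (bond order 0.70), O5-C9 at 1.66 Å (0.82). The point at 77% of that stretch is not the path's end: its energy stands 32.6 kcal/mol above the minimum at the product end of the path. The step has a reaction energy in electronic energy between the minima at the two ends of the path at B3LYP-D3(BJ)/def2-SVP in the gas phase that comes to -27.9 kcal/mol.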